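Looking at these two molecules, which bonds change when they react, and how far does the barrier depend on the kind of calculation?

Take the groups at the reacting atoms: in `[CH:5]#[N+:4][O-:2].FC(F)(F)/[N:6]=[CH:9]/c1ccccc1>>FC(F)(F)[N:6]1[CH:5]=[N:4][O:2][C@H:9]1c1ccccc1` N6 carries a trifluoromethyl group, while C9 carries a phenyl ring and one hydrogen. As drawn, from left to right, this step is a 1,3-dipolar cycloaddition of a nitrile oxide to an imine.

Now look at each partner in turn. The imine has N6 doubly bonded to C9, and neither atom bears a formal charge. The other partner is a chain of three heavy atoms. C5 stands at one end, bearing one hydrogen and a triple bond to N4, and it has no other substituent. N4 in the middle carries a formal positive charge, and O2 at the other end carries a formal negative charge.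

Two bonds form, and each joins an end of the chain to an atom of the imine. C5-N6 is the new bond from the hydrogen-bearing carbon to the nitrogen with the trifluoromethyl group. O2-C9 is the new bond from the oxygen with the formal negative charge to the carbon with the phenyl ring. N6-C9 drops to a single bond. C5-N4, drawn triple on the left, is drawn double on the right. At the saddle point the reacting atoms C5, N4, O2, C9 and N6 form a ring of five atoms.

What is new in the product is a five-membered ring: N6 now bears three substituents, C9 is a stereocentre bearing oxygen, and no formal charge remains.

Geometries from B3LYP-D3(BJ)/def2-SVP; on them electronic energies in the gas phase, barriers from the separated molecules. This step's barrier reads 9.5 kcal/mol at B3LYP-D3(BJ)/def2-SVP and 12.5 kcal/mol at B3LYP-D3(BJ)/def2-TZVP, a move by +3.0 kcal/mol. Of its class 50 steps are computed alike: for them that move has a median of +3.1 kcal/mol, and eight of ten lie between +2.0 kcal/mol and +4.2 kcal/mol: this step lies inside that span. The barrier at B3LYP-D3(BJ)/def2-SVP with the class's median added came within 1.1 kcal/mol of the barrier at B3LYP-D3(BJ)/def2-TZVP in eight of ten or more of these steps: allow for as much on a next step of the class. For this step the sum is 12.6 kcal/mol and the barrier at B3LYP-D3(BJ)/def2-TZVP 12.5 kcal/mol: 0.1 kcal/mol apart, within the allowance; without the median added the miss is 3.0 kcal/mol; this step is one of the 50 steps counted.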